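`CC(=O)[C:1]#[N+:9][N-:6]C.[CH2:3]=[CH2:2]`

An acetyl group sits on C1 and a methyl group on N6, with N9 between them in the chain C1, N9, N6. C2 and C3, the two carbons of ethylene, carry hydrogen alone. The step as drawn is `CC(=O)[C:1]#[N+:9][N-:6]C.[CH2:3]=[CH2:2]>>CC(=O)[C:1]1=[N:9][N:6](C)[CH2:2][CH2:3]1`.

As drawn, from left to right, this step is a 1,3-dipolar cycloaddition of a nitrile imine to an alkene.

Which bonds change? Two bonds form, C1-C3 and N6-C2. C1-N9 drops to a double bond, and C3-C2 drops to a single bond. The product ring holds five atoms: C1, N9, N6, C2 and C3.

How high should the barrier be? The forecaster reasoned that the acetyl group on C1 would stabilize the reactant and lower its reactivity toward an unactivated alkene. It reasoned that the methyl group on N6 would push the other way. Bending the linear reactant and losing its conjugation were expected to be the main cost. The forecaster expected a barrier a bit above that of a bare nitrile imine.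

What should the step release? The forecaster reasoned that two pi bonds would be traded for two new single bonds. It expected the reactant to lose its zwitterionic character in a neutral ring. It thought the acetyl stabilization of the reactant would trim the energy release only slightly.

What does the saddle point cost? Here the level is ωB97M-V/def2-TZVP//B3LYP-D3(BJ)/def2-SVP in the gas phase, energies are told in electronic energy and a barrier is measured from the separated molecules, save where something else is named. The climb comes out as a 5.2 kcal/mol barrier at ωB97M-V/def2-TZVP//B3LYP-D3(BJ)/def2-SVP in the gas phase, in electronic energy, above the separated molecules. The blind forecast of 14.0 kcal/mol for the barrier in electronic energy above the separated molecules at ωB97M-V/def2-TZVP//B3LYP-D3(BJ)/def2-SVP in the gas phase came out 8.8 kcal/mol too high.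

What happens to that number as the kind of energy changes? With zero-point energy the same saddle point shows a 6.5 kcal/mol barrier at ωB97M-V/def2-TZVP//B3LYP-D3(BJ)/def2-SVP in the gas phase, in electronic energy with zero-point energy, above the separated molecules. Enthalpy gives a 5.7 kcal/mol barrier at ωB97M-V/def2-TZVP//B3LYP-D3(BJ)/def2-SVP in the gas phase, in enthalpy, above the separated molecules.

The free energy of activation is the difference in Gibbs free energy between the saddle point and the starting molecules, the quantity that enters the rate constant of a step. The harmonic treatment gives a 17.3 kcal/mol barrier at ωB97M-V/def2-TZVP//B3LYP-D3(BJ)/def2-SVP in the gas phase, in free energy (harmonic, 1 atm), above the separated molecules. Treating the low modes after Grimme gives a 17.4 kcal/mol barrier at ωB97M-V/def2-TZVP//B3LYP-D3(BJ)/def2-SVP in the gas phase, in free energy (low modes after Grimme, 1 atm), above the separated molecules. The other standard state brings a 15.4 kcal/mol barrier at ωB97M-V/def2-TZVP//B3LYP-D3(BJ)/def2-SVP in the gas phase, in free energy (harmonic, 1 M), above the separated molecules, and with the Grimme treatment a 15.5 kcal/mol barrier at ωB97M-V/def2-TZVP//B3LYP-D3(BJ)/def2-SVP in the gas phase, in free energy (low modes after Grimme, 1 M), above the separated molecules.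

Where does the step lead? The step ends with a reaction energy of -74.0 kcal/mol at ωB97M-V/def2-TZVP//B3LYP-D3(BJ)/def2-SVP in the gas phase, in electronic energy, between the separate, relaxed molecules of the two sides. The blind forecast of -48.0 kcal/mol for the reaction energy in electronic energy between the separate, relaxed molecules of the two sides at ωB97M-V/def2-TZVP//B3LYP-D3(BJ)/def2-SVP in the gas phase came out 26.0 kcal/mol too high. The path itself closes with a reaction energy of -71.5 kcal/mol at ωB97M-V/def2-TZVP//B3LYP-D3(BJ)/def2-SVP in the gas phase, in electronic energy, between the minima at the two ends of the path. The same two minima also carry a reaction energy of -65.7 kcal/mol at B3LYP-D3(BJ)/def2-SVP in the gas phase, in electronic energy, between the minima at the two ends of the path.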